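Start with what hangs on the reacting atoms. The nitrone `C/[N+:8]([O-:5])=[CH:9]/C#N` carries a methyl group on N8 and a cyano group on C9, and C9 also has one hydrogen. O5 bears no group: it is a bare oxygen with a formal negative charge, set against the formal positive charge on N8. The second partner, thioformaldehyde `[CH2:2]=[S:7]`, has no substituent at all: C2 is a methylene end with two hydrogens, and S7 has nothing on it beyond its double bond to C2. Of the five reacting atoms, then, two bear a group other than hydrogen, N8 and C9. Neither the methyl group nor the cyano group takes part in the bond changes as drawn.

Written out, the step is `C/[N+:8]([O-:5])=[CH:9]/C#N.[CH2:2]=[S:7]>>C[N:8]1[O:5][CH2:2][S:7][C@H:9]1C#N`. As drawn, from left to right, this step is a 1,3-dipolar cycloaddition of a nitrone to a thiocarbonyl group.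

Now read the two sides against each other, atom by atom. Two new bonds form, C9-S7 and O5-C2. The cyano-bearing carbon of the nitrone thus ends up on sulfur, and the nitrone oxygen ends up on the methylene carbon. C9-N8, drawn double on the left, drops to a single bond. S7-C2 drops to a single bond as well. N8-O5 is drawn single on both sides of the arrow, and the two formal charges of the nitrone are absent from the product. No bond breaks: every atom joined to a neighbour at the start is still joined to it at the end.

The product is `C[N:8]1[O:5][CH2:2][S:7][C@H:9]1C#N`. Walk round its ring from N8 to O5, then C2, then S7, then C9, and back to N8: a five-membered ring holding nitrogen, oxygen, sulfur and two carbons. N8 still bears its methyl group, and C9 still bears its cyano group and its hydrogen. C2 is now a methylene carbon with single bonds to O5 and S7. C9 is a stereocentre as drawn, with the cyano group, hydrogen, S7 and N8 as its four substituents.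

At the saddle point the reacting atoms C9, N8, O5, C2 and S7 form a ring of five atoms.

Energies are electronic, at B3LYP-D3(BJ)/def2-SVP in the gas phase, counted from the complex of the two partners; how far a bond has come means the share made of its change in Wiberg bond order between the path's two ends. This step's barrier is 2.9 kcal/mol and its reaction energy -18.0 kcal/mol. The saddle point in numbers: C9-S7 2.57 Å (bond order 0.27) and O5-C2 2.00 Å (bond order 0.40). There the two forming bonds have come 32% of their way on the mean; in its class, 32 steps computed alike, the median is 34% and eight of ten lie between 28% and 39%: this step lies inside that span. Of these steps the half with a reaction energy of -15.2 kcal/mol or under has its saddle points at a median of 32%, the other half at 37%: in this class the bonds have come less far at the saddle points of the more downhill steps; this step is of the more downhill half. Beside two other classes computed alike, from the most downhill on, each with its median reaction energy and the median of how far the bonds have come at its saddle points: 359 steps of the kind a 1,3-dipolar cycloaddition of an azimine to an alkyne: -50.3 kcal/mol, 30%; this step's own class, 32 steps: -15.2 kcal/mol, 34%; 134 steps of the kind a Nazarov cyclisation: -5.8 kcal/mol, 40%. A next step of this step's class has 6 points to allow for around the class's median: eight of ten or more of its steps keep within that; less far the more downhill that next step is.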